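Bonds to track in `C[C:1](=[N:5]/N)/[C:8](C)=[CH:3]/N>>C[C:1]12[N:5](N)[C:8]1(C)[CH:3]2N`: C1-C3, C8-N5, C8-C3 and C1-N5. This step is classed by the bonds that change in it: a carbon-carbon bond forms, a carbon-nitrogen bond forms, a carbon-carbon double bond becomes a single bond and a carbon-nitrogen double bond becomes a single bond; the other members are steps that start from one molecule, taken from a public data set and computed anew, that share this pattern. Membership goes by the changing bonds and by which of them share an atom, not by what else the molecule bears; the largest member has 9 non-hydrogen atoms.

The reactant is one open-chain molecule, and its reacting atoms run in the order N5, C1, C8, C3: a carbon-nitrogen double bond and a carbon-carbon double bond, joined through a single bond. C1 carries a methyl group, and N5 carries an amino group, which makes that end a hydrazone. C8 carries the second methyl group, and C3 carries one hydrogen and an amino group, which makes the other end an enamine. C1-C3 forms and C8-N5 forms. C8-C3 drops to a single bond, and C1-N5 drops to a single bond. In the reactant, C1 and C3 are both bonded to C8, and C8 and N5 are both bonded to C1, so each new bond closes a three-membered ring. The product is bicyclic: an all-carbon ring of C1, C3 and C8 and a ring of C1, N5 and C8, sharing the bond that was the single bond of the chain. C1 and C8 each bear a methyl group and three ring bonds, N5 keeps its amino group as a ring nitrogen, and C3 is a ring carbon with its hydrogen and amino group.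

Geometries from B3LYP-D3(BJ)/def2-SVP; on them electronic energies in the gas phase, barriers from the minimum at the reactant end of the path. Between B3LYP-D3(BJ)/def2-SVP and ωB97M-V/def2-TZVP this step's barrier moves by -4.1 kcal/mol: from 88.2 kcal/mol to 84.1 kcal/mol. The 91 steps of its class computed alike show -2.8 kcal/mol in the median for that change, eight of ten between -6.6 kcal/mol and +1.3 kcal/mol: this step lies inside that span. The class's median move, -2.8 kcal/mol, is smaller than the allowance, so it is the allowance that counts; what carries over to a next step computed alike is the barrier at B3LYP-D3(BJ)/def2-SVP plus the class's median, with an allowance of 4.1 kcal/mol, as an estimate of the barrier at ωB97M-V/def2-TZVP: of the steps counted, eight of ten or more bear that out. If nothing is added, this step's barrier at B3LYP-D3(BJ)/def2-SVP is 4.1 kcal/mol off the one at ωB97M-V/def2-TZVP; the class's median added gives a sum of 85.4 kcal/mol, 1.3 kcal/mol away: within the allowance. The 91 steps counted include this step.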